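`O=C1CC[N+:6](=[CH2:8])[N-:1]1.COC(=O)[CH:2]=[CH2:9]>>COC(=O)[C@@H:2]1[N:1]2C(=O)CC[N:6]2[CH2:8][CH2:9]1`

`O=C1CC[N+:6](=[CH2:8])[N-:1]1.C[CH:2]=[CH2:9]>>C[C@@H:2]1[N:1]2C(=O)CC[N:6]2[CH2:8][CH2:9]1`

Read from left to right, both reactions drawn here are of one class: each is a 1,3-dipolar cycloaddition of an azomethine imine to an alkene.

One group separates these two reactions: the alkene of the methoxycarbonyl member carries a methoxycarbonyl group on C2, and the alkene of the methyl member carries a methyl group on that same carbon. So the first alkene is methyl acrylate and the second is propene. In each, C2 is double-bonded to C9, a terminal methylene carbon bearing hydrogens alone. The azomethine imine is the same molecule in both members: a five-membered ring holding two neighbouring nitrogens and a carbonyl group. N6 carries the positive charge and a double bond to the methylene carbon C8. N1 carries the negative charge and is bonded to the ring carbonyl carbon. Two bonds form in each member, C8-C9 and N1-C2. C8-N6 drops to a single bond. C9-C2 drops to a single bond. The changed group therefore stands directly on an atom that takes a new bond. Each product is neutral, a bicycle of two five-membered rings sharing one nitrogen-nitrogen bond, and it keeps the ring carbonyl. The new ring runs N1, C2, C9, C8, N6, and C2 is a stereocentre.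

Either member's barrier starts from the separated molecules; no lower barrier is named where the two lie within 1.0 kcal/mol; the energies at both levels rest on the geometries optimised at B3LYP-D3(BJ)/def2-SVP; all barriers here are electronic energies in the gas phase. The members are compared by their exo transition states, and the endo ones are left out.

At M06-2X/def2-TZVP the barrier is 6.0 kcal/mol for the methoxycarbonyl member and 9.0 kcal/mol for the methyl member; the gap is 3.0 kcal/mol, and the lower barrier is the methoxycarbonyl member's.

At ωB97M-V/def2-TZVP one finds a barrier of 5.2 kcal/mol for the methoxycarbonyl member and of 8.3 kcal/mol for the methyl member; the methoxycarbonyl member's is the lower by 3.1 kcal/mol.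

The methoxycarbonyl member's barrier moves by -0.8 kcal/mol from M06-2X/def2-TZVP to ωB97M-V/def2-TZVP, the methyl member's by -0.7 kcal/mol; taken as the methyl member's barrier less the methoxycarbonyl member's, the gap is +3.0 kcal/mol at M06-2X/def2-TZVP and +3.1 kcal/mol at ωB97M-V/def2-TZVP, a move of 0.1 kcal/mol.

Across 242 counted pairs of 267 reactions in this class, the sizes of the moves have these medians: 0.7 kcal/mol for a barrier, 0.2 kcal/mol for a gap; for eight of ten gaps the move is 0.4 kcal/mol or less; taken over the 189 pairs whose gap is called at M06-2X/def2-TZVP: the same order at ωB97M-V/def2-TZVP in 182, the other order in none, too close to call in 7; this pair is among those counted.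

With a further pair of the class in view, carry the gap over from M06-2X/def2-TZVP to ωB97M-V/def2-TZVP unchanged and allow 0.4 kcal/mol, which covers eight cases of ten; the barriers themselves move at least twice as far: 0.7 kcal/mol in the median against 0.2 kcal/mol; how true either level is lies outside these numbers.

With 0.1 kcal/mol, the move of this pair's gap lies within the allowance of 0.4 kcal/mol; the order of the two holds, with the methoxycarbonyl member the lower at M06-2X/def2-TZVP as at ωB97M-V/def2-TZVP.

How often such an estimate holds was counted on some computed cases of the class; for further cases it may hold less often.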